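`CC(C)[C:3]([C:6]1=[C:7]([CH3:5])CCC1)=[O:8]`

The carbonyl carbon C3 carries an isopropyl group and the oxygen O8, and it stands on the ring carbon C6. Its neighbour C6 is double-bonded to the ring carbon C7, and C7 bears the methyl carbon C5 with its hydrogen H5. The molecule holds a five-membered ring. As drawn, the step is `CC(C)[C:3]([C:6]1=[C:7]([CH3:5])CCC1)=[O:8]>>CC(C)/[C:3](=[C:6]1\CCC[C:7]1=[CH2:5])[OH:8]`.

What must change? H5 moves from C5 to O8, which then carries a hydroxyl hydrogen. The H5-C5 bond breaks and the H5-O8 bond forms. C5-C7 rises to a double bond, and so does C6-C3. C7-C6 drops to a single bond, and so does C3-O8.

As drawn, from left to right, this step is a [1,5] sigmatropic shift of hydrogen from a methyl group, cis to the carbonyl group, to the oxygen of an enone or enal, giving a dienol.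

The forecaster mistook the C5 methyl group, which is allylic, for an unactivated one, and reasoned that a carbon-hydrogen bond of that group must break with weak help from the cyclic array. It expected a costly climb for that reason. The forecaster reasoned that trading the strong carbonyl group for a weaker carbon-carbon double bond would make the step clearly uphill. It concluded that the transition state would be late. It expected H5-C5 to change before H5-O8. The forecaster pictured a single concerted stage with one transition state and no intermediate.

Following the path takes two conventions. The level is B3LYP-D3(BJ)/def2-SVP in the gas phase, the energies are given in electronic energy and a barrier is counted from the minimum at the reactant end of the path, unless something else is named. Bond orders are Wiberg bond orders in the IAO basis.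

Where does the transition state lie? The transition state comes at 44% of the stretch of the path in which the bonds change. The atom to watch there is H5. The point at 44% of the stretch of the path in which the bonds change has an electronic energy at B3LYP-D3(BJ)/def2-SVP in the gas phase of 29.2 kcal/mol above the minimum at the reactant end of the path, with 1.23 Å for H5-O8 (bond order 0.43), 1.41 Å for H5-C5 (0.42).

How high is the climb? The climb comes out as a 32.3 kcal/mol barrier at ωB97M-V/def2-TZVP//B3LYP-D3(BJ)/def2-SVP in the gas phase, in electronic energy, above the minimum at the reactant end of the path. Beside it stands a 29.2 kcal/mol barrier at B3LYP-D3(BJ)/def2-SVP in the gas phase, in electronic energy, above the minimum at the reactant end of the path. The blind forecast of 34.0 kcal/mol for the barrier in electronic energy above the minimum at the reactant end of the path at B3LYP-D3(BJ)/def2-SVP in the gas phase was 4.8 kcal/mol too high.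

On the position of the transition state, the blind forecast that the transition state would be late does not hold: the two forming and breaking bonds have made 55% of their change in bond order at the transition state, on average: by that measure (under 40% early, over 60% late) it is central; where it lies on the way, in per cent of the stretch, is another measure.

Do H5-C5 and H5-O8 change together or one after the other? At the transition state, H5-C5 and H5-O8 are about equally far along. H5-C5 reaches half of its change at 41% of the stretch of the path in which the bonds change, and H5-O8 reaches half of its change at 42% of that stretch. The blind forecast that H5-C5 would change before H5-O8 along the path stays open: the calculation does not settle it.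

The forecast that the path would run in one stage holds: along the path the bonds change in one stage.

The next atom to watch is C5, on the far side of the stretch. The point at 99% of the stretch of the path in which the bonds change has an electronic energy at B3LYP-D3(BJ)/def2-SVP in the gas phase of 17.7 kcal/mol above the minimum at the reactant end of the path, with 0.98 Å for H5-O8 (bond order 0.77), 1.91 Å for H5-C5 (0.07).

The path goes on beyond the point at 99% of that stretch: the energy there is still 4.1 kcal/mol above the minimum at the product end of the path. The calculation gives a 13.6 kcal/mol reaction energy at B3LYP-D3(BJ)/def2-SVP in the gas phase, in electronic energy, between the minima at the two ends of the path.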